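`[C-:9]#[O+:7].C/[C:4](=N/N)[N:2](C)O`

C9-C4 and N2-C9 have to form and N2-C4 has to break: that is your task list for this reaction, `[C-:9]#[O+:7].C/[C:4](=N/N)[N:2](C)O>>C/[C:4](=N/N)[C:9](=[O:7])[N:2](C)O`. In this step a carbon-carbon bond forms, a carbon-nitrogen bond forms, a carbon-nitrogen bond breaks and a carbon-oxygen triple bond becomes a double bond; the steps of its class, steps that start from two molecules, taken from a public data set and computed anew, all share this pattern of bonds between the same elements. Of a structure only the changing bonds, and which of them have an atom in common, decide on membership; 10 non-hydrogen atoms is the largest member's size.

What are the two molecules in front of you? One is carbon monoxide, drawn with a formal minus charge on its carbon, C9, and a formal plus charge on its oxygen, O7. The other is an open chain with no ring, and its reacting carbon is C4. What does C4 carry? Three things: a methyl group, a double bond to a nitrogen that bears an amino group, and a single bond to N2. And N2? Besides C4, it carries a methyl group and a hydroxyl group, all through single bonds, and it has no formal charge. Now look at where the bonds end. C9-C4 and N2-C9 both end on C9, and N2-C4 joins the two other ends. At the saddle point C4, N2 and C9 form a ring of three atoms, with O7 outside it. And the oxygen? O7 gains no new partner, and C9-O7, a triple bond as drawn in carbon monoxide, is a double bond in the product. What is new in the product? C9 stands between C4 and N2 as a carbonyl carbon with no formal charge, and C4 and N2 share no bond.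

Measured from the separated molecules, the two barriers share one level, B3LYP-D3(BJ)/def2-SVP, which also gave geometries and harmonic frequencies; each gas counts as ideal, 1 atm, 298.15 K; in this class two molecules meet at the saddle point. To reach a free energy of activation the electronic barrier is corrected for zero-point energy, for thermal enthalpy and, through minus the temperature times its change, for entropy. The electronic barrier of this step, 52.6 kcal/mol, becomes 64.0 kcal/mol in free energy: the correction amounts to +11.4 kcal/mol. +11.9 kcal/mol is the entropy term by itself: where two molecules moved and turned freely, one unit does so at the saddle point, and the rest has become vibration. In the 66 steps counted for this class the median correction is +10.5 kcal/mol, four in five from +9.5 kcal/mol to +11.4 kcal/mol; this step's correction lies at the upper end of that range. With 10.5 kcal/mol added, the electronic barrier met the barrier in free energy within 1.0 kcal/mol in at least four of five counted steps; the same serves for a further step of the class. On this step the rule predicts 63.1 kcal/mol, the calculation finds 64.0 kcal/mol, 0.9 kcal/mol away, inside the margin.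

How often such an estimate holds was counted on some computed cases of the class; for further cases it may hold less often.

B3LYP-D3(BJ)/def2-SVP puts this step's electronic barrier too low: on the same geometries ωB97M-V/def2-TZVP gives 63.3 kcal/mol.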